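I look at `C[C@H:6]1C[C@:2]1(N)[C:1](=O)O` and the forecaster's first thought would be this: a carboxyl carbon should leave the ring and take a hydrogen with it. I note what the drawing shows. C1 is the carboxyl carbon and it is bonded to C2. C2 is a ring carbon and also bears the amino group. C6 is the neighbouring ring carbon, with a methyl group and H6. The products are `C[C:6]1=[C:2](N)C1` and `O=[CH:1]O`. So C2-C1 breaks. C6-H6 breaks. C1-H6 forms. C2-C6 rises to a double bond. The four reacting atoms C1, C2, C6 and H6 make a ring of four.

Now the forecast. The forecaster reasoned that a four-centre hydrogen transfer would be geometrically tight and electronically unfavourable. It reasoned that neither the carboxyl group nor the amino group would offer compensation. The forecaster argued that a double bond inside a three-membered ring should cost a great deal of energy. It expected the step to be strongly uphill, so the transition state should look like the products. The forecaster pictured H6 as already near C1, and it expected the bond from H6 to C6 to be clearly stretched. From the four-centre geometry, the costly ring and the uphill energy, it guessed a very high barrier.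

I turn to the geometry of the saddle point. The calculation gives 1.21 Å for C1-H6 and 1.71 Å for C6-H6 and 1.67 Å for C2-C1 at the transition state. I set the two distances to hydrogen side by side: C1-H6 at the transition state, 1.21 Å, is shorter than C6-H6, 1.71 Å.

Next I ask about bond orders. I fix the meaning of the words: bond orders are Wiberg bond orders in the IAO basis and charges are IAO charges, at B3LYP-D3(BJ)/def2-SVP on the data set's geometries. On how far each bond has come: C1-H6 has made 73% of its change in bond order at the transition state, and C6-H6 has made 80% of its change in bond order. For the carbon-carbon bond, C2-C1 has made 30% of its change in bond order. The calculation also gives C2-C6 with a bond order of 1.05. As an average, the three forming and breaking bonds have made 61% of their change in bond order on average.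

Now I need energies. I state the convention: what follows is electronic energy at B3LYP-D3/TZVP in the gas phase wherever nothing else is named, with each barrier counted from the reactant as the data set optimised it on its own. The energies are the RGD1 data set's own, at B3LYP-D3/TZVP; the set assigned the saddle point to this reaction with a trained classifier and reports no path followed from it at a DFT level; bond orders and charges are ours, at B3LYP-D3(BJ)/def2-SVP on the data set's geometries. For the forward climb the calculation gives a barrier of 110.8 kcal/mol in electronic energy at B3LYP-D3/TZVP in the gas phase (above the reactant as the data set optimised it on its own). Between the two sides it gives a reaction energy of 52.2 kcal/mol in electronic energy at B3LYP-D3/TZVP in the gas phase (between the molecules of the two sides, each as the data set optimised it on its own). For the way back it gives a reverse barrier of 58.6 kcal/mol in electronic energy at B3LYP-D3/TZVP in the gas phase (above the separate products, each as the data set optimised it on its own).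

I go through the guesses one by one. On the character of the saddle point: the blind forecast that the transition state would be late holds: the transition state is late. On the forming bond: the blind forecast of 1.35 Å for C1-H6 at the transition state came out 0.14 Å too long, which counts as a hit. On the breaking bond to hydrogen: the forecast of 1.45 Å for C6-H6 came out 0.26 Å too short. On the height: the blind forecast of 78.0 kcal/mol for the barrier in electronic energy at B3LYP-D3/TZVP in the gas phase (above the reactant as the data set optimised it on its own) came out 32.8 kcal/mol too low.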